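The 4-pyridyl member is drawn as `c1cc([C@@H:7]([O:5][CH:2]=[CH2:8])[CH:1]=[CH2:3])ccn1>>c1cc(/[CH:7]=[CH:1]\[CH2:3][CH2:8][CH:2]=[O:5])ccn1`, and the oxazol-2-yl member as `c1coc([C@@H:7]([O:5][CH:2]=[CH2:8])[CH:1]=[CH2:3])n1>>c1coc(/[CH:7]=[CH:1]\[CH2:3][CH2:8][CH:2]=[O:5])n1`.

Read from left to right, both reactions drawn here are of one class: each is a Claisen-type [3,3]-sigmatropic rearrangement of an allyl vinyl or allyl aryl ether, sulfide or amine.

A single group separates the two structures: the ring on C7. In the 4-pyridyl member it is a six-membered pyridine ring, joined through the carbon opposite its ring nitrogen. In the oxazol-2-yl member it is a five-membered oxazole ring, joined through the carbon that lies between its ring oxygen and ring nitrogen. The rest of the skeleton is shared. C7 is a stereocentre that carries one hydrogen, the ring, O5 and a vinyl group made of C1 and C3. O5 links C7 to another vinyl group, made of C2 and C8, so each molecule is an ether. In both reactions C8-C3 forms and O5-C7 breaks. C2-O5 rises to a double bond and C7-C1 rises to a double bond. C8-C2 drops to a single bond, and C1-C3 drops to a single bond. The varied ring stands directly on a reacting atom, at one end of the bond that breaks. Each product is an aldehyde: C2 is the carbonyl carbon, with O5 as its oxygen, and a chain through C8 and C3 joins it to C1. The ring stays on C7, now an alkene carbon, cis to that chain across the double bond.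

The zero of both barriers is the reactant at its lowest located minimum; every barrier below is an electronic energy at B3LYP-D3(BJ)/def2-SVP; each structure is the one optimised in the gas phase, and the solvent model is laid on it by a single point; gaps of 1.0 kcal/mol or less are left uncalled.

For the 4-pyridyl member the barrier in the gas phase is 25.8 kcal/mol, for the oxazol-2-yl member it is 21.3 kcal/mol; between the two lies a gap of 4.5 kcal/mol, the oxazol-2-yl member being the lower.

In a conductor-like polarizable continuum model of acetonitrile the barrier is 25.4 kcal/mol for the 4-pyridyl member and 20.9 kcal/mol for the oxazol-2-yl member, a gap of 4.5 kcal/mol with the oxazol-2-yl member as the lower.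

Going from the gas phase to the conductor-like model of acetonitrile, the barrier of the 4-pyridyl member moves by -0.4 kcal/mol, that of the oxazol-2-yl member by -0.4 kcal/mol; the gap, the oxazol-2-yl member's barrier less the 4-pyridyl member's, stays at -4.5 kcal/mol: no move, to the tenth.

Taking the counted pairs of the class together, 1,479 pairs of 1,517 reactions, a barrier's move has a median size of 1.3 kcal/mol, a gap's move one of 0.4 kcal/mol, and eight of ten gaps move by no more than 1.0 kcal/mol; 855 of the pairs have a gap that is called in the gas phase: in the conductor-like model of acetonitrile the order is kept in 730 of these, turned round in 1 and too close to call in 124; this pair is one of those counted.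

Where a further pair of the class comes in, the gap in the conductor-like model of acetonitrile is usually found within 1.0 kcal/mol of the gap in the gas phase; a barrier by itself moves by 1.3 kcal/mol in the median, at least twice as far as a gap (0.4 kcal/mol); the 1.0 kcal/mol comes from the spread of the gaps' moves and holds nothing of the error of the continuum model.

This pair's own move of the gap, 0.0 kcal/mol, lies within the 1.0 kcal/mol of eight in ten; the oxazol-2-yl member has the lower barrier in the gas phase and in the conductor-like model of acetonitrile alike: the order holds.

How often such an estimate holds was counted on some computed cases of the class; for further cases it may hold less often.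

Outside that comparison, for steps of this kind the more reliable ωB97M-V/def2-TZVP puts the gas-phase barrier about 6 kcal/mol higher than B3LYP-D3(BJ)/def2-SVP does.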